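When `[CH:8]#[C:3]C` meets `CC(C)(C)[S:7][OH:5]`, which carbon of the triple bond ends up carrying the sulfur?

Let us take this slowly and begin at the fork. Both paths start from these same two molecules, and they differ in which alkyne carbon receives which atom. Look at the labels. In the alkyne, C3 carries the methyl group and C8 carries one hydrogen of its own. In the partner, S7 carries the tert-butyl group and O5, and O5 carries H5. These labels stay put throughout: C3 is always the carbon with the methyl group, and C8 is always the end carbon.

Now draw the first possibility, `C[C:3]#[CH:8].CC(C)(C)[S:7][OH:5]>>CC(C)(C)[S@:7]([C:3](C)=[CH2:8])=[O:5]`. Here C3-S7 forms, C8-H5 forms and O5-H5 breaks, giving `C=C(C)[S@](=O)C(C)(C)C`. Its name is the sulfur at more substituted carbon path. Then draw the second possibility, `C[C:3]#[CH:8].CC(C)(C)[S:7][OH:5]>>CC(C)(C)[S@:7](/[CH:8]=[CH:3]/C)=[O:5]`. Here C8-S7 forms, C3-H5 forms and O5-H5 breaks, giving `C/[CH:3]=[CH:8]/[S@:7](=[O:5])C(C)(C)C`. Its name is the sulfur at less substituted carbon path. Two bonds form and one breaks on each path, and each carbon receives on one path the atom that it does not receive on the other. Both products keep O5 on S7, with the S7-O5 bond going from single to double, and both show a double bond between C3 and C8, where the alkyne has a triple bond.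

Three questions are open. How far have the new bonds come at each transition state? Which barrier is the smaller one, and by how much? And where do the two transition states differ?

For the first question we need a way to measure bonds and atoms: the charges are IAO charges and the bond orders are of Wiberg's kind, in the IAO basis, at B3LYP-D3(BJ)/def2-SVP. Follow the path that joins S7 to C3. There, C3-S7 stands at 43% of its change in bond order at the transition state of the sulfur at more substituted carbon path, and C8-H5 stands at 39% of its change in bond order. Now follow the path that joins S7 to C8. Here, C8-S7 stands at 45% of its change in bond order at the transition state of the sulfur at less substituted carbon path, and C3-H5 stands at 35% of its change in bond order.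

The second question calls for energies, and a word on their meaning comes with it: what follows is electronic energy at ωB97M-V/def2-TZVP on geometries from B3LYP-D3(BJ)/def2-SVP in the gas phase, with each barrier counted from the separated molecules, wherever nothing else is named. Setting the two transition states against their shared starting molecules, from the sulfur at less substituted carbon path to the sulfur at more substituted carbon path the barrier in electronic energy above the separated molecules at ωB97M-V/def2-TZVP//B3LYP-D3(BJ)/def2-SVP in the gas phase goes down by 3.0 kcal/mol, from 17.7 kcal/mol to 14.7 kcal/mol. Of the two routes, the sulfur at more substituted carbon path is favoured over the sulfur at less substituted carbon path, of the paths computed. And the two products? In the calculation, the reaction energy in electronic energy between the separate, relaxed molecules of the two sides at ωB97M-V/def2-TZVP//B3LYP-D3(BJ)/def2-SVP in the gas phase on the sulfur at more substituted carbon path, -28.5 kcal/mol, is higher than that on the sulfur at less substituted carbon path, -29.9 kcal/mol.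

That leaves the third question, and the hydrogen is the place to start. On the move of H5 away from O5, O5-H5 and C8-H5 are about equally far along at the transition state of the sulfur at more substituted carbon path, and O5-H5 and C3-H5 are about equally far along at the transition state of the sulfur at less substituted carbon path. Across the two paths, the two paths are about the same in the share of its change in bond order that O5-H5 has made, the charge on O5 and the charge on H5, all at the transition state.

The alkyne carbons deserve a closer look. On each path, one carbon is taking H5 and the other is taking S7, and we can read the charges in that order. The path that joins S7 to C3 has C8 with a charge of -0.36 e at the transition state of the sulfur at more substituted carbon path, then C3 with a charge of 0.00 e. The path that joins S7 to C8 has C3 with a charge of -0.16 e at the transition state of the sulfur at less substituted carbon path, then C8 with a charge of -0.22 e. For sulfur itself, the charge on S7 at the transition state of the sulfur at more substituted carbon path, 0.55 e, is more negative than that at the transition state of the sulfur at less substituted carbon path, 0.58 e.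

Finally, set the gap from above beside the two barriers from the method that supplied the geometries: the barrier in electronic energy above the separated molecules at B3LYP-D3(BJ)/def2-SVP in the gas phase on the sulfur at less substituted carbon path, 11.5 kcal/mol, is higher than that on the sulfur at more substituted carbon path, 8.3 kcal/mol.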